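Which bonds have to be made and which broken when these two molecules combine: `C[N-:1][N+:5]#[C:6]c1ccc(F)cc1.Br[C:9]#[CH:2]>>C[n:1]1[n:5][c:6](-c2ccc(F)cc2)[c:9](Br)[cH:2]1`?

The step drawn here, read from left to right, is a 1,3-dipolar cycloaddition of a nitrile imine to an alkyne.

Let us take the bonds by their labels. Two bonds form: C6-C9 and N1-C2. No drawn bond breaks. Now look at what carries those bonds. On the left, `C[N-:1][N+:5]#[C:6]c1ccc(F)cc1` is the nitrile imine. Its N1 bears a methyl group and the formal negative charge, and its N5 bears the formal positive charge. N5 is triply bonded to C6, and C6 bears a para-fluorophenyl group. The partner, `[CH:2]#[C:9]Br`, is bromoacetylene: a triple bond joins C9, which bears bromine, to C2, which bears hydrogen. On the right stands a single molecule, `C[n:1]1[cH:2][c:9](Br)[c:6](-c2ccc(F)cc2)[n:5]1`, a pyrazole whose five-membered ring runs through N1, N5, C6, C9 and C2. Read the pairing of the ends with care. The carbon with the bromine, C9, bonds to the carbon with the aryl group, C6. The carbon with the hydrogen, C2, bonds to the nitrogen with the methyl group, N1. C6-N5 and C9-C2, triple on the left, are ring bonds on the right. Neither N1 nor N5 carries a formal charge on the right.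

Reaction energies are differences between the separate, relaxed molecules of the two sides; the geometries come from B3LYP-D3(BJ)/def2-SVP and stay the same at both levels; the comparison is of electronic energies in the gas phase.

The reaction energy of this step is -113.9 kcal/mol at M06-2X/def2-TZVP, -118.1 kcal/mol at ωB97M-V/def2-TZVP: the reaction energy shifts by -4.2 kcal/mol.

Among the 384 steps counted for this class, the median shift is -4.0 kcal/mol, with eight of ten between -5.1 kcal/mol and -3.1 kcal/mol; this step is among those counted and lies inside that span.

With a further step of this class in hand, the reaction energy at ωB97M-V/def2-TZVP is estimated as the one at M06-2X/def2-TZVP less 4.0 kcal/mol, usually to within 1.1 kcal/mol (how far the span above reaches from its median); the margin tells how well the one level can stand in for the other in this class, not how accurate either is.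

For this step the rule yields -113.9 kcal/mol less 4.0 kcal/mol, that is -117.9 kcal/mol; the calculation at ωB97M-V/def2-TZVP has -118.1 kcal/mol; the difference, 0.2 kcal/mol, is inside the margin.

How often such an estimate holds was counted on some computed cases of the class; for further cases it may hold less often.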